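Let us look at what sits on the reacting atoms in `BrC=[C:6]=[O:4].C[C:7](F)=[C:9]=O>>C[C@@:7]1(F)/[C:6](=C/Br)[O:4][C:9]1=O`. In the bromine-bearing molecule, C6 is the central ketene carbon and O4 is its oxygen, and the carbon next to C6 carries the bromine and a hydrogen. In the other molecule, C9 is the central ketene carbon with its own oxygen, and C7 next to it bears a methyl group and a fluorine. On the right-hand side, C7 is joined to C6 and C9 to O4, so the ring C7, C6, O4, C9 has four members. Two bonds form: C7-C6 forms and C9-O4 forms. C7-C9 drops to a single bond, and C6-O4 drops to a single bond. In the product, C6 carries a double bond to the bromine-bearing carbon outside the ring, and C9 carries a carbonyl oxygen.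

The step drawn here, read from left to right, is a [2+2] cycloaddition of two ketenes to a 4-alkylidene beta-lactone (the diketene type).

The saddle point and the minima on both sides were optimised at B3LYP-D3(BJ)/def2-SVP. Every other level we name is a single point on those same geometries. How high is the barrier on the way to this ring? How far does that number differ from level to level? And what happens to the reaction energy?

First our bookkeeping: energies are given in electronic energy at B3LYP-D3(BJ)/def2-SVP in the gas phase, unless something else is named, and a barrier is counted from the separated molecules.

We take the shifts first, one name on the board at a time.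

Going from B3LYP-D3(BJ)/def2-SVP to B3LYP/def2-SVP//B3LYP-D3(BJ)/def2-SVP, in electronic energy in the gas phase, raises the barrier, counted from the separated molecules, by 5.3 kcal/mol.

Now we write up a different functional with the same basis set.

Going from B3LYP-D3(BJ)/def2-SVP to PBE0-D3(BJ)/def2-SVP//B3LYP-D3(BJ)/def2-SVP, in electronic energy in the gas phase, lowers the barrier, counted from the separated molecules, by 2.6 kcal/mol.

Next we keep that functional and change the basis set.

Going from B3LYP-D3(BJ)/def2-SVP to PBE0-D3(BJ)/def2-TZVP//B3LYP-D3(BJ)/def2-SVP, in electronic energy in the gas phase, moves the barrier, counted from the separated molecules, by 0.8 kcal/mol, which counts as about the same.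

One functional remains on the board, back at the basis set we started with.

Going from B3LYP-D3(BJ)/def2-SVP to ωB97X-D/def2-SVP//B3LYP-D3(BJ)/def2-SVP, in electronic energy in the gas phase, raises the barrier, counted from the separated molecules, by 2.4 kcal/mol.

Now we turn to the barriers themselves, in that same order.

The barrier in electronic energy above the separated molecules in the gas phase, always with the saddle point and the minima on both sides as optimised at B3LYP-D3(BJ)/def2-SVP, comes to 6.1 kcal/mol at B3LYP-D3(BJ)/def2-SVP, 11.4 kcal/mol at B3LYP/def2-SVP, 3.5 kcal/mol at PBE0-D3(BJ)/def2-SVP, 5.3 kcal/mol at PBE0-D3(BJ)/def2-TZVP and 8.5 kcal/mol at ωB97X-D/def2-SVP.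

The other end of the step comes next, the product against the two ketenes, and we keep the order of the board. The calculation starts us off with a reaction energy in electronic energy between the separate, relaxed molecules of the two sides at B3LYP-D3(BJ)/def2-SVP in the gas phase that comes to -43.0 kcal/mol. Beside it we write a reaction energy in electronic energy between the separate, relaxed molecules of the two sides at B3LYP/def2-SVP//B3LYP-D3(BJ)/def2-SVP in the gas phase that comes to -38.9 kcal/mol. Next comes a reaction energy in electronic energy between the separate, relaxed molecules of the two sides at PBE0-D3(BJ)/def2-SVP//B3LYP-D3(BJ)/def2-SVP in the gas phase that comes to -50.8 kcal/mol. Under that stands a reaction energy in electronic energy between the separate, relaxed molecules of the two sides at PBE0-D3(BJ)/def2-TZVP//B3LYP-D3(BJ)/def2-SVP in the gas phase that comes to -46.8 kcal/mol. We close the column with a reaction energy in electronic energy between the separate, relaxed molecules of the two sides at ωB97X-D/def2-SVP//B3LYP-D3(BJ)/def2-SVP in the gas phase that comes to -48.2 kcal/mol.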